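`N#CC[N:4]=[N+:7]=[N-:6].Fc1ccccc1C[C:8]#[CH:3]`

Notes on this step, for later use.

The azide carries a cyanomethyl group on N4, so one methylene separates N4 from the cyano group. N7 is the middle nitrogen with the formal plus charge, and N6 is the end nitrogen with the formal minus charge. On the alkyne, C8 carries a methylene leading to a benzene ring, with fluorine on the ring carbon next to the one bearing that methylene. C3 is the terminal carbon and carries its hydrogen. The step as drawn: `N#CC[N:4]=[N+:7]=[N-:6].Fc1ccccc1C[C:8]#[CH:3]>>N#CC[n:4]1[n:7][n:6][cH:3][c:8]1Cc1ccccc1F`. Two bonds form, N4-C8 and N6-C3, and a five-membered ring closes in the product, with N4, N7, N6, C3 and C8 as its atoms. The cyanomethyl group stays on N4 and the fluorobenzyl group stays on C8, so the two substituents end up on neighbouring ring atoms. The step drawn here, read from left to right, is a 1,3-dipolar cycloaddition of an azide to an alkyne.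

The saddle point and the minima on both sides were optimised at B3LYP-D3(BJ)/def2-SVP in the gas phase. Every other level here is a single point on those geometries. Open questions: how high is the barrier at each level, what is the reaction energy at each, and how far does each of the other levels stand from the geometry's own level?

For these notes, unless the sentence names something else, read every energy as electronic energy at B3LYP-D3(BJ)/def2-SVP in the gas phase and every barrier as measured from the complex of the two partners. The reference itself comes out with a barrier of 17.4 kcal/mol above the complex of the two partners, in electronic energy at B3LYP-D3(BJ)/def2-SVP in the gas phase. Keeping that functional and changing the basis set, on the same geometries the step has a barrier of 16.0 kcal/mol above the complex of the two partners, in electronic energy at B3LYP-D3(BJ)/6-31G(d)//B3LYP-D3(BJ)/def2-SVP in the gas phase. A different functional with a different basis set brings a barrier of 23.5 kcal/mol above the complex of the two partners, in electronic energy at M06-2X/6-311+G(d,p)//B3LYP-D3(BJ)/def2-SVP in the gas phase. The last functional comes with two basis sets. With the first of them the step has a barrier of 21.0 kcal/mol above the complex of the two partners, in electronic energy at ωB97X-D/def2-SVP//B3LYP-D3(BJ)/def2-SVP in the gas phase, and with the second it has a barrier of 23.8 kcal/mol above the complex of the two partners, in electronic energy at ωB97X-D/def2-TZVP//B3LYP-D3(BJ)/def2-SVP in the gas phase.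

Now the reaction energies, in the same sequence. The reference has a reaction energy of -69.0 kcal/mol between the minima at the two ends of the path, in electronic energy at B3LYP-D3(BJ)/def2-SVP in the gas phase. The change of basis set gives a reaction energy of -70.5 kcal/mol between the minima at the two ends of the path, in electronic energy at B3LYP-D3(BJ)/6-31G(d)//B3LYP-D3(BJ)/def2-SVP in the gas phase. The next level comes to a reaction energy of -68.1 kcal/mol between the minima at the two ends of the path, in electronic energy at M06-2X/6-311+G(d,p)//B3LYP-D3(BJ)/def2-SVP in the gas phase. The last pair begins with a reaction energy of -76.2 kcal/mol between the minima at the two ends of the path, in electronic energy at ωB97X-D/def2-SVP//B3LYP-D3(BJ)/def2-SVP in the gas phase and ends with a reaction energy of -69.3 kcal/mol between the minima at the two ends of the path, in electronic energy at ωB97X-D/def2-TZVP//B3LYP-D3(BJ)/def2-SVP in the gas phase.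

Back to the barrier, this time with each of the other levels set against the geometry's own level. Taking the change of basis set to begin with, with B3LYP-D3(BJ)/def2-SVP as the reference, B3LYP-D3(BJ)/6-31G(d)//B3LYP-D3(BJ)/def2-SVP gives a barrier, counted from the complex of the two partners, that is 1.4 kcal/mol lower, in electronic energy in the gas phase. For the next entry, with B3LYP-D3(BJ)/def2-SVP as the reference, M06-2X/6-311+G(d,p)//B3LYP-D3(BJ)/def2-SVP gives a barrier, counted from the complex of the two partners, that is 6.1 kcal/mol higher, in electronic energy in the gas phase. For the first of the final pair, with B3LYP-D3(BJ)/def2-SVP as the reference, ωB97X-D/def2-SVP//B3LYP-D3(BJ)/def2-SVP gives a barrier, counted from the complex of the two partners, that is 3.6 kcal/mol higher, in electronic energy in the gas phase. For the second of that pair, with B3LYP-D3(BJ)/def2-SVP as the reference, ωB97X-D/def2-TZVP//B3LYP-D3(BJ)/def2-SVP gives a barrier, counted from the complex of the two partners, that is 6.4 kcal/mol higher, in electronic energy in the gas phase.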